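What could a forecaster see of this step, and what not? It saw the structures, the bonds that change, the level and the medium, and it saw none of the calculation's numbers. The reaction as drawn is `COC(=O)[C:7]#[N+:8][N-:3]C.C[C:9]#[C:6]C(F)F>>COC(=O)[c:7]1[n:8][n:3](C)[c:9](C)[c:6]1C(F)F`. As drawn, from left to right, this step is a 1,3-dipolar cycloaddition of a nitrile imine to an alkyne. Partner A is `C[N-:3][N+:8]#[C:7]C(=O)OC`, which bears N3, C7 and N8, and partner B is `C[C:9]#[C:6]C(F)F`, which bears C6 and C9. Partner A is drawn with a triple bond between C7 and N8, a positive charge on N8 and a negative charge on N3. The ester group stands on C7 and a methyl group on N3. Partner B is drawn with a triple bond between C6 and C9, with the difluoromethyl group on C6 and a methyl group on C9. Two bonds form, C7-C6 and N3-C9, and they close the five-membered ring of the product.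

From these drawings alone, what was there to reason with? The forecaster reasoned that the nitrile imine was a reactive, high-energy dipole, and it inferred its figure for the barrier from that reactivity. The forecaster reasoned that the carbon terminus C7 should have the larger frontier orbital coefficient and form the stronger bond. It expected C7-C6 to be the shorter of the two forming distances at the transition state, and it expected N3-C9 to be the longer. The forecaster reasoned that the step should be strongly exothermic on closing the five-membered ring, and it concluded that the transition state should come early.

Before any energy can be weighed, its terms have to be fixed: the level is ωB97M-V/def2-TZVP//B3LYP-D3(BJ)/def2-SVP in the gas phase, the energies are given in electronic energy and a barrier is counted from the complex of the two partners, unless something else is named. How many stages does the path have? The path runs in one stage. Over the whole step the calculation has a -112.1 kcal/mol reaction energy at ωB97M-V/def2-TZVP//B3LYP-D3(BJ)/def2-SVP in the gas phase, in electronic energy, between the minima at the two ends of the path. How high is the climb on the way there? The computed answer is a barrier of 13.5 kcal/mol at ωB97M-V/def2-TZVP//B3LYP-D3(BJ)/def2-SVP in the gas phase, in electronic energy, above the complex of the two partners. The blind forecast of 11.0 kcal/mol for the barrier in electronic energy above the complex of the two partners at ωB97M-V/def2-TZVP//B3LYP-D3(BJ)/def2-SVP in the gas phase was 2.5 kcal/mol too low.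

What do the frontier orbitals of the separate partners look like? Partner A has the HOMO of partner A at -6.5 eV at B3LYP-D3(BJ)/def2-SVP and the LUMO of partner A at -1.3 eV at B3LYP-D3(BJ)/def2-SVP. Partner B has the HOMO of partner B at -7.8 eV at B3LYP-D3(BJ)/def2-SVP and the LUMO of partner B at 0.2 eV at B3LYP-D3(BJ)/def2-SVP. Which pairing across the two has the narrower gap? The gap from the HOMO of partner A to the LUMO of partner B at B3LYP-D3(BJ)/def2-SVP, 6.8 eV, is larger than the gap from the HOMO of partner B to the LUMO of partner A at B3LYP-D3(BJ)/def2-SVP, 6.5 eV.

Now the geometry, and a distance needs a yardstick. For the carbon-carbon bond the yardstick is a C7-C6 distance of 1.42 Å at the product end of the path, and the optimised structure has a C7-C6 distance of 2.32 Å at the transition state. The forecast of 2.25 Å for C7-C6 was 0.07 Å too short, which counts as a hit. The carbon-nitrogen bond ends with an N3-C9 distance of 1.37 Å at the product end of the path, and the saddle structure of the calculation has an N3-C9 distance of 2.49 Å at the transition state. The forecast of 2.55 Å for N3-C9 was 0.06 Å too long, which counts as a hit.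

A distance is one measure of a bond, and what remains to be known is how much bonding has changed. The bond orders are of Wiberg's kind, in the IAO basis and the charges are IAO charges, at B3LYP-D3(BJ)/def2-SVP. Has charge shifted on the two ends of partner A? The calculation has C7 with a charge of -0.08 e at the reactant end of the path and N3 with a charge of -0.23 e. Further on it has C7 with a charge of -0.02 e at the transition state and N3 with a charge of -0.19 e. And on the carbons of partner B? Here it has C6 with a charge of -0.12 e at the reactant end of the path and C9 with a charge of 0.02 e, then C6 with a charge of -0.13 e at the transition state and C9 with a charge of 0.02 e.

What of the bonds already present in the partners? The computed structure has an N8-N3 bond order of 1.52, a C7-N8 bond order of 2.02 and a C6-C9 bond order of 2.57. And the bonds being made? The bond order of C7-C6 at the transition state, 0.21, and that of N3-C9, 0.16, are about the same. How far is that along the way to the product? C7-C6 has made 16% of its change in bond order at the transition state, and N3-C9 has made 13% of its change in bond order. C7-C6 and N3-C9 are about equally far along at the transition state, and the two forming bonds have made 15% of their change in bond order on average at the transition state. The blind forecast that the transition state would be early holds: the transition state is early.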